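Look at the groups on the reacting atoms in `COC(=O)[N-:9][N+:7](C)=[CH2:8].Cl[C:1]#[CH:6]>>COC(=O)[N:9]1[N:7](C)[CH2:8][CH:6]=[C:1]1Cl`. The step drawn here, read from left to right, is a 1,3-dipolar cycloaddition of an azomethine imine to an alkyne. What do you have on the left? The azomethine imine `[CH2:8]=[N+:7](C)[N-:9]C(=O)OC` is a chain of three atoms: C8, N7 and N9. C8 is a methylene end, doubly bonded to N7. N7 carries a methyl group and the formal positive charge. N9 carries the formal negative charge and a methoxycarbonyl group. The alkyne `[CH:6]#[C:1]Cl` is the partner: C1 bears chlorine, C6 bears hydrogen, and a triple bond joins them. And on the right? The product `COC(=O)[N:9]1[C:1](Cl)=[CH:6][CH2:8][N:7]1C` is a single neutral molecule with a five-membered ring, and its drawing shows no formal charges. Which bonds are new? C8-C6 forms, and N9-C1 forms. Which bonds are gone? Nothing breaks outright, but C8-N7 drops to a single bond, and C6-C1, triple on the left, is a double bond on the right. What sits at the ends of that double bond? C1 has chlorine and N9 on it, and C6 has hydrogen and C8. A reaction energy is the difference between the separate, relaxed molecules of the two sides; only the level of the energy changes: the geometries are those of B3LYP-D3(BJ)/def2-SVP; the comparison is of electronic energies in the gas phase. The reaction energy of this step is -64.6 kcal/mol at M06-2X/def2-TZVP, -68.9 kcal/mol at ωB97M-V/def2-TZVP: a shift of -4.3 kcal/mol. For this class (137 counted steps), the shift has its median at -3.2 kcal/mol; -4.0 kcal/mol to -2.5 kcal/mol holds eight of ten; this step, one of those counted, lies under that span. Given a further step of the class, the class's rule gives its reaction energy at ωB97M-V/def2-TZVP as the one at M06-2X/def2-TZVP less 3.2 kcal/mol; the margin is 0.8 kcal/mol, that span's farthest reach from its median; the margin tells how well the one level can stand in for the other in this class, not how accurate either is. For this step the rule yields -64.6 kcal/mol less 3.2 kcal/mol, that is -67.8 kcal/mol, where ωB97M-V/def2-TZVP gives -68.9 kcal/mol; the difference, 1.1 kcal/mol, is outside the margin.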